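`Cc1ccc([C:5]#[C:4][CH2:3][N+:6](C)(C)[O-:7])cc1`

What can the drawing vouch for? On the nitrogen N6 sit two methyl groups and the oxygen O7; N6 bears the formal positive charge and O7 the formal negative one. Next to N6 stands the methylene carbon C3, joined to C4 of a triple bond. The other end of that bond, C5, carries a benzene ring with a methyl group at the opposite ring position. The step as drawn is `Cc1ccc([C:5]#[C:4][CH2:3][N+:6](C)(C)[O-:7])cc1>>Cc1ccc([C:5](=[C:4]=[CH2:3])[O:7][N:6](C)C)cc1`.

Reading across, C5-O7 forms and C3-N6 breaks. C4-C3 rises to a double bond, and C5-C4, drawn triple on the left, is drawn double on the right.

As drawn, from left to right, this step is a [2,3] shift of propargylamine N-oxides to O-allenyl hydroxylamines.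

No energy can be read from that drawing, so three things remain to be asked. How high is the saddle point between these structures? How much does that number differ from level to level? Where does the product lie against the reactant at each level? The saddle point and the minima on both sides were optimised at B3LYP-D3(BJ)/def2-SVP in the gas phase, and every other level here is a single point on those structures.

Unless something else is named, an energy here is an electronic energy at B3LYP-D3(BJ)/def2-SVP in the gas phase, and a barrier is counted from the reactant at its lowest located minimum. The starting figure is a barrier of 13.5 kcal/mol at B3LYP-D3(BJ)/def2-SVP in the gas phase, in electronic energy, above the reactant at its lowest located minimum.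

A sceptic asks next what a different functional and basis set make of the same saddle point. On the same geometries, the calculation gives a barrier of 22.8 kcal/mol at M06-2X/6-31G(d)//B3LYP-D3(BJ)/def2-SVP in the gas phase, in electronic energy, above the reactant at its lowest located minimum. And with the basis set exchanged? That level yields a barrier of 26.1 kcal/mol at M06-2X/def2-TZVP//B3LYP-D3(BJ)/def2-SVP in the gas phase, in electronic energy, above the reactant at its lowest located minimum. Two further levels keep the basis set of the geometry's own level. The first of them brings a barrier of 16.2 kcal/mol at PBE0-D3(BJ)/def2-SVP//B3LYP-D3(BJ)/def2-SVP in the gas phase, in electronic energy, above the reactant at its lowest located minimum. The second brings a barrier of 19.4 kcal/mol at ωB97X-D/def2-SVP//B3LYP-D3(BJ)/def2-SVP in the gas phase, in electronic energy, above the reactant at its lowest located minimum.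

Now the other end of the path, where the allene stands. The geometry's own level assigns the step a -18.6 kcal/mol reaction energy at B3LYP-D3(BJ)/def2-SVP in the gas phase, in electronic energy, between the reactant and the product, each at its lowest located minimum. The single points, in the same order, begin with a -15.2 kcal/mol reaction energy at M06-2X/6-31G(d)//B3LYP-D3(BJ)/def2-SVP in the gas phase, in electronic energy, between the reactant and the product, each at its lowest located minimum. Next comes a -10.2 kcal/mol reaction energy at M06-2X/def2-TZVP//B3LYP-D3(BJ)/def2-SVP in the gas phase, in electronic energy, between the reactant and the product, each at its lowest located minimum. Then the step shows a -18.1 kcal/mol reaction energy at PBE0-D3(BJ)/def2-SVP//B3LYP-D3(BJ)/def2-SVP in the gas phase, in electronic energy, between the reactant and the product, each at its lowest located minimum. The final entry for the allene is a -18.2 kcal/mol reaction energy at ωB97X-D/def2-SVP//B3LYP-D3(BJ)/def2-SVP in the gas phase, in electronic energy, between the reactant and the product, each at its lowest located minimum.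

What remains to be known is the exact distance of each barrier from the starting figure, and in which direction, taking the levels in the same order. With B3LYP-D3(BJ)/def2-SVP as the reference, M06-2X/6-31G(d)//B3LYP-D3(BJ)/def2-SVP gives a barrier, counted from the reactant at its lowest located minimum, that is 9.3 kcal/mol higher, in electronic energy in the gas phase. For the exchanged basis set, with B3LYP-D3(BJ)/def2-SVP as the reference, M06-2X/def2-TZVP//B3LYP-D3(BJ)/def2-SVP gives a barrier, counted from the reactant at its lowest located minimum, that is 12.6 kcal/mol higher, in electronic energy in the gas phase. Then, on the basis set of the geometry's own level, with B3LYP-D3(BJ)/def2-SVP as the reference, PBE0-D3(BJ)/def2-SVP//B3LYP-D3(BJ)/def2-SVP gives a barrier, counted from the reactant at its lowest located minimum, that is 2.7 kcal/mol higher, in electronic energy in the gas phase. And for the remaining level, with B3LYP-D3(BJ)/def2-SVP as the reference, ωB97X-D/def2-SVP//B3LYP-D3(BJ)/def2-SVP gives a barrier, counted from the reactant at its lowest located minimum, that is 5.9 kcal/mol higher, in electronic energy in the gas phase.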